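In the reaction `COC(OC)[C:3]1=[CH:4][CH2:2][CH2:7]1>>COC(OC)[C:3]([CH:4]=[CH2:2])=[CH2:7]`, the one substituent on the reacting atoms of the reactant is a dimethoxymethyl group, and it stands on C3. The carbon of that group carries two methoxy groups and one hydrogen, which places each oxygen two bonds from C3. C4, the other alkene carbon, bears one hydrogen, and C2 and C7 are methylene carbons with two hydrogens each. The step drawn here, read from left to right, is an electrocyclic ring opening of a cyclobutene. The reactant has a four-membered ring of C3, C4, C2 and C7, in which C3 and C4 share the double bond and C2 and C7 are joined by a single bond. C3 has no hydrogen: its three neighbours are C4, C7 and the carbon of the dimethoxymethyl group. C7 is the ring neighbour of the substituted carbon C3, and C2 is the ring neighbour of C4, so neither methylene carbon bears any group beyond its hydrogens. The bond that breaks, C2-C7, lies across the ring from the double bond between C3 and C4. In this step C2-C7 breaks and the ring is lost. C2-C4 rises to a double bond, C3-C7 rises to a double bond, and C4-C3 drops to a single bond. Every hydrogen stays on its carbon, and the bonds within the dimethoxymethyl group stand the same on both sides. The product is an open-chain diene: C2 and C7 are now terminal methylene ends, and C3, still bearing the dimethoxymethyl group, is an inner carbon of the chain. Geometries from B3LYP-D3(BJ)/def2-SVP; on them electronic energies in the gas phase, barriers from the reactant at its lowest located minimum. The barrier of this step: 35.8 kcal/mol at B3LYP-D3(BJ)/def2-SVP; 37.8 kcal/mol at ωB97M-V/def2-TZVP; the move, +2.0 kcal/mol. Over 208 steps of the class, computed alike, that change has a median of +3.4 kcal/mol; its middle eight tenths run from +1.7 kcal/mol to +4.7 kcal/mol: this step lies inside that span. A next step of this class computed alike: its barrier at B3LYP-D3(BJ)/def2-SVP plus the class's median, give or take 1.7 kcal/mol, is what to expect at ωB97M-V/def2-TZVP: it held in eight of ten or more of these steps. For this step too the sum came within the allowance: 39.2 kcal/mol, 1.4 kcal/mol from its barrier at ωB97M-V/def2-TZVP.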